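Here is the step as drawn, so take a good look at it with me: `c1c2c(cc(OCc3cc(C(F)(F)F)ccc3)c1)C(C)=CC(C)(C)N2[C:9](=[O:3])[O:8][C:7]([CH3:4])(C)C>>CC1(C=C(c2cc(ccc2N1[C:9]([OH:3])=[O:8])OCc1cc(ccc1)C(F)(F)F)C)C.[C:7](C)(C)=[CH2:4]`. What sits around the reacting atoms? C9 is the carbonyl carbon, and it carries O3 by a double bond, O8 by a single bond, and the ring nitrogen. O8 is bonded to C7, the central carbon of the tert-butyl group. C7 bears two methyl groups besides C4, and C4 is a third methyl carbon, with H4 as one of its hydrogens. The rest of the molecule, with its trifluoromethyl group, carries no reacting atom.

This is a loss of isobutene from a tert-butyl carbamate.

Which bonds have to change? O3-H4 forms, while O8-C7 and C4-H4 break. C9-O3 becomes a single bond. C9-O8 turns into a double bond, and C7-C4 becomes double. So you have one open question about geometry: how long are the three bonds at the saddle point?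

In the reactant you find O8-C7 of length 1.46 Å in the path's first minimum and a C4-H4 distance of 1.09 Å at the start of the path. At the saddle point you see O3-H4 at 1.38 Å and O8-C7 at 2.15 Å and C4-H4 at 1.26 Å in the transition state. The product side has O3-H4 at 0.98 Å at the path's product end.

How much bond does each pair of atoms keep? For this measure, note that GFN2-xTB gave the bond orders, of Wiberg's kind. The three bonds that form or break have O3-H4 with a bond order of 0.29 at the saddle, O8-C7 with a bond order of 0.23 and C4-H4 with a bond order of 0.53. Around them, the calculation returns C9-O3 with a bond order of 1.36, C9-O8 with a bond order of 1.43 and C7-C4 with a bond order of 1.35.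

Now, how high is the step? Keep in mind that, values are gas-phase free energy (low modes after Grimme, 1 atm and 298 K), measured from the path's first minimum. Energies and geometries were taken from the neural network potential OrbMol v2. The potential stands in for ωB97M-V in def2-TZVPD. A small network taught on related steps at the potential's target DFT level corrected each electronic energy. For this reactant, the calculation arrives at a barrier that comes to 35.8 kcal/mol. And what is the balance of the whole step? You are looking at a 5.9 kcal/mol reaction energy from start to end of the path, the products lying together as one complex. One starting conformer stands behind the barrier. The thermal terms come from the potential without the correction.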